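`C[CH:2]=[N+:7]=[N-:6].C[C:1]#[C:5]CO>>C[C@@H:2]1[N:7]=[N:6][C:1](C)=[C:5]1CO`

`c1ccc([CH:2]=[N+:7]=[N-:6])cc1.C[C:1]#[C:5]CO>>C[C:1]1=[C:5](CO)[C@H:2](c2ccccc2)[N:7]=[N:6]1`

Read from left to right, both reactions drawn here are of one class: each is a 1,3-dipolar cycloaddition of a diazo compound to an alkyne.

The single change between the two structures lies on C2: the methyl member has a methyl group there, and the phenyl member has a phenyl group. C2 is the diazo carbon, so the methyl member starts from diazoethane and the phenyl member from phenyldiazomethane. In both diazo compounds C2 also bears one hydrogen and is doubly bonded to N7, the central nitrogen, which has a formal positive charge; N7 is doubly bonded to the terminal nitrogen N6, which has a formal negative charge. The partner in both members is one alkyne, an alcohol whose triple bond C5-C1 has a hydroxymethyl group on C5 and a methyl group on C1. Two bonds form, C2-C5 and N6-C1. No bond breaks outright as drawn; C2-N7 drops to a single bond and C5-C1 drops to a double bond. The varied group sits directly on C2, an atom that gains a bond. Each product is a neutral ring of five atoms, C2, N7, N6, C1 and C5, with double bonds N7-N6 and C1-C5. In it C2 is a saturated ring carbon carrying hydrogen and the varied group.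

The geometries come from the gas phase for both media; gaps of 1.0 kcal/mol or less are left uncalled; the barriers are told in electronic energy, all of them at B3LYP-D3(BJ)/def2-SVP; the zero of both barriers is the separated molecules. In the gas phase, the methyl member has a barrier of 12.3 kcal/mol and the phenyl member one of 10.4 kcal/mol, a gap of 1.9 kcal/mol with the phenyl member as the lower. In a conductor-like polarizable continuum model of toluene the calculation gives 13.0 kcal/mol for the methyl member and 12.1 kcal/mol for the phenyl member; at 0.9 kcal/mol apart the two are too close to call. The barriers move by +0.7 kcal/mol for the methyl member and by +1.7 kcal/mol for the phenyl member between the gas phase and the conductor-like model of toluene; the gap between the two, counted as the phenyl member's barrier less the methyl member's, changes from -1.9 kcal/mol to -0.9 kcal/mol, by 1.0 kcal/mol. Taking the counted pairs of the class together, 326 pairs of 312 reactions, the sizes of the moves have these medians: 0.9 kcal/mol for a barrier, 0.3 kcal/mol for a gap; for eight of ten gaps the move is 0.7 kcal/mol or less; counted over the 225 pairs whose gap is called in the gas phase: the same order in the conductor-like model of toluene in 211, the other order in none, too close to call in 14; this pair is among those counted. Where a further pair of the class comes in, carry the gap over from the gas phase to the conductor-like model of toluene unchanged and allow 0.7 kcal/mol, which covers eight cases of ten; the barriers themselves move at least twice as far: 0.9 kcal/mol in the median against 0.3 kcal/mol; the 0.7 kcal/mol comes from the spread of the gaps' moves and holds nothing of the error of the continuum model. For this pair the gap's move is 1.0 kcal/mol: beyond the 0.7 kcal/mol of eight in ten; the order of the two is called in the gas phase and too close to call in the conductor-like model of toluene.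

How often such an estimate holds was counted on some computed cases of the class; for further cases it may hold less often.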